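In `C[C:7]1=[N+:2]([O-:8])CCC1.C/[CH:1]=[CH:6]/C>>C[C@@:7]12CCC[N:2]1[O:8][C@H:6](C)[C@H:1]2C` two bonds have to form, the new bond C7-C1 and the new bond O8-C6. C7-N2 drops to a single bond, and C1-C6 drops to a single bond. The product has two five-membered rings that share C7-N2, and the new ring contains C7, N2, O8, C6 and C1. The ring partner `C[C:7]1=[N+:2]([O-:8])CCC1` brings C7, N2 and O8, with a methyl group on C7; the alkene `C/[CH:1]=[CH:6]/C` brings C1 and C6, each bearing a methyl group. The other reaction keeps `CC1=[N+]([O-])CCC1` and takes `C/[CH:1]=[CH:6]/OC` as the alkene. C1 still bears its methyl group, but the group on C6 is now a methoxy group, attached through its oxygen atom. The change sits directly on C6, an atom that gains a bond, and one atom away from C1, which gains a bond too. The two reactions take their names from that group: the methyl member and the methoxy member.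

How high is the barrier in each member? Does the new group touch the bond forming at its own carbon, O8-C6, or also C7-C1 at the neighbouring carbon? Where on the reacting atoms does the charge differ? And where does each reaction end?

For the energies that now come, the level is ωB97M-V/def2-TZVP//B3LYP-D3(BJ)/def2-SVP in the gas phase, the energies are given in electronic energy and a barrier is counted from the separated molecules, unless something else is named. On the barrier, going from the methyl member to the methoxy member lowers the barrier in electronic energy above the separated molecules at ωB97M-V/def2-TZVP//B3LYP-D3(BJ)/def2-SVP in the gas phase by 3.0 kcal/mol, from 20.0 kcal/mol to 17.0 kcal/mol.

Next come the two transition states. In both members the reacting atoms form a ring of five atoms, and the transition state of the methoxy member is exo. Endo and exo go by the alkene's methyl group here, and not by the group that is varied. For what is said of them, the charges are IAO charges and the bond orders are of Wiberg's kind, in the IAO basis, at B3LYP-D3(BJ)/def2-SVP. On their position along the path, the transition state is early in both members. The bond closing on the changed carbon is O8-C6, and the other new bond is C7-C1. How far has each come? C7-C1 and O8-C6 are about equally far along at the transition state of the methyl member. Between the members, the two members are about the same in the share of its change in bond order that C7-C1 has made, the share of its change in bond order that O8-C6 has made and the charge on C7, all at the transition state.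

The two ends of O8-C6 are the next thing to compare. At the carbon end, the charge on C6 at the transition state of the methoxy member, 0.12 e, is more positive than that at the transition state of the methyl member, -0.05 e. At the oxygen end, the charge on O8 at the transition state of the methoxy member, -0.47 e, is more negative than that at the transition state of the methyl member, -0.43 e. The other alkene carbon completes the comparison, with C1 with a charge of -0.19 e at the transition state of the methyl member and C1 with a charge of -0.21 e at the transition state of the methoxy member.

Where does each reaction end? For the products, the reaction energy in electronic energy between the separate, relaxed molecules of the two sides at ωB97M-V/def2-TZVP//B3LYP-D3(BJ)/def2-SVP in the gas phase for the methyl member, -30.6 kcal/mol, is higher than that for the methoxy member, -33.0 kcal/mol. Beside these stands a second pair of barriers: the barrier in electronic energy above the separated molecules at B3LYP-D3(BJ)/def2-SVP in the gas phase for the methoxy member, 11.4 kcal/mol, is lower than that for the methyl member, 14.6 kcal/mol.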